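How far along its path does the saddle point of this step lie, and where does that put the step among others of its kind?

Let us begin with the groups on the reacting atoms, which you can read straight off the reaction as drawn: `C/[N:3]=[N+:2](\C)[N-:8]c1ccccc1.CS[C:5]#[CH:6]>>CS[C:5]1=[CH:6][N:8](c2ccccc2)[N:2](C)[N:3]1C`. The step drawn here, read from left to right, is a 1,3-dipolar cycloaddition of an azimine to an alkyne.

Take the azimine `C/[N:3]=[N+:2](\C)[N-:8]c1ccccc1` atom by atom. Its chain holds three nitrogen atoms in a row: N3, N2 and N8. N3 carries a methyl group and is joined to N2 by a double bond. N2, the middle atom, carries a second methyl group and the formal positive charge. N8 carries the formal negative charge and a phenyl group, and it is joined to N2 by a single bond. So each end of the chain bears a substituent, and the two methyl groups stand on neighbouring nitrogen atoms.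

Now the alkyne `[CH:6]#[C:5]SC`. Its two reacting atoms are C5 and C6, joined by the triple bond. C5 carries a methylthio group, attached through its sulfur atom, and C6 carries one hydrogen atom.

What has to happen can also be read off the drawing. N3-C5 forms and N8-C6 forms. The end of the chain that bears a methyl group thus meets the carbon that bears the methylthio group, and the end that bears the phenyl group meets the carbon that bears the hydrogen atom. Two carbon-nitrogen bonds are therefore new in the product. N3-N2 drops to a single bond, and C5-C6 drops to a double bond.

The product `CS[C:5]1=[CH:6][N:8](c2ccccc2)[N:2](C)[N:3]1C` has a five-membered ring made of C5, C6, N8, N2 and N3. The methylthio group stays on C5, the hydrogen atom on C6 and the phenyl group on N8, and N2 and N3 keep one methyl group each. Every atom of the two reactants is found in this product, and the product as drawn carries no formal charges. At the saddle point the reacting atoms form a ring of five atoms.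

At B3LYP-D3(BJ)/def2-SVP in the gas phase: electronic energies, counted from the complex of the two partners; a bond's progress is the share made of its change in Wiberg bond order between the path's two ends. The barrier comes to 22.2 kcal/mol, the reaction energy to -40.2 kcal/mol. At the saddle point N3-C5 measures 2.13 Å (bond order 0.35) and N8-C6 measures 2.14 Å (bond order 0.34). On the mean the two forming bonds have come 33% of their way at the saddle point; the 158 steps of its class computed alike show a median of 30%, eight of ten between 28% and 32%: this step lies at the upper edge of that span, within a point of its end. Halved at the median of their reaction energies, -51.5 kcal/mol, these steps show a median of 29% at the saddle points of the more downhill half and of 30% in the other half: within a point of each other: in this class the two halves do not part; this step is of the less downhill half. Its class beside two others computed alike, in the order of their median reaction energies; each gives that median and the median of how far the bonds have come at the saddle points: this step's class, 158 steps: -51.5 kcal/mol, 30%; a propargyl Claisen-type [3,3]-sigmatropic rearrangement to an allene, 120 steps: -24.9 kcal/mol, 38%; a loss of carbon monoxide from a furan-2,3-dione to an alpha-oxoketene, 158 steps: +18.8 kcal/mol, 69%. Within 2 points of the median of this step's class: there lie eight of ten or more of its steps, and so much a next step of the class has to allow for.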